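What the forecaster had in front of it were the drawn structures of both sides, the bonds that change, the level of the calculation, the medium and the question asked. It saw no number of the calculation. The reaction as drawn is `COC(=O)c1ccc([C:3]2=[C:8](C#N)[C@H:1]3O[C@@H:5]2[CH:6]=[CH:4]3)cc1>>COC(=O)c1ccc([C:3]#[C:8]C#N)cc1.o1[cH:1][cH:4][cH:6][cH:5]1`. As drawn, from left to right, this step is a retro-Diels-Alder loss of an alkyne from a 7-oxanorbornadiene to a furan.

The reactant `COC(=O)c1ccc([C:3]2=[C:8](C#N)[C@@H:1]3[CH:4]=[CH:6][C@H:5]2O3)cc1` can be read atom by atom. C1 and C5 are the two bridgehead carbons, and each is bonded to the ring oxygen. C1 is also bonded to C8 and to C4, and C5 is also bonded to C3 and to C6. One bridge is the double bond C3-C8, with the cyano group on C8 and the aryl ring with its ester group on C3. The other bridge is the double bond C4-C6, which carries only hydrogen atoms. On the way to the products, C1-C8 and C5-C3 break. C3-C8 becomes the triple bond of `COC(=O)c1ccc(C#CC#N)cc1`, and the remaining ring is `[cH:6]1[cH:4][cH:1]o[cH:5]1`. In that ring C1-C4 rises to a double bond and C6-C5 rises to a double bond, while C4-C6 drops to a single bond.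

The forecaster reasoned that furan adducts of activated alkynes would revert on mild heating. It thought that the cyano group and the conjugating aryl ring should stabilise the developing alkyne. It reasoned that this should lower the barrier somewhat against an unsubstituted case. On the breaking bonds, the forecaster pictured C8 as the strongly polarised terminus. It reasoned that in the forward direction the bond to C3 would form first and be the shorter one. In the reverse direction C1-C8 should then be the longer breaking bond and C5-C3 the shorter one. The aryl group on C3 was thought to temper this polarisation. The forecaster judged the step to be roughly thermoneutral in electronic energy. It concluded that the transition state should be central, midway between reactant and product.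

Energies come next: the level is ωB97M-V/def2-TZVP//B3LYP-D3(BJ)/def2-SVP in the gas phase and the energies are given in electronic energy, unless something else is named; a barrier is counted from the reactant at its lowest located minimum. The climb to the saddle point comes out as a barrier of 39.7 kcal/mol in electronic energy above the reactant at its lowest located minimum at ωB97M-V/def2-TZVP//B3LYP-D3(BJ)/def2-SVP in the gas phase. The blind forecast of 30.0 kcal/mol for the barrier in electronic energy above the reactant at its lowest located minimum at ωB97M-V/def2-TZVP//B3LYP-D3(BJ)/def2-SVP in the gas phase lies 9.7 kcal/mol under the calculated value. For the whole step the calculation has a reaction energy of 18.0 kcal/mol in electronic energy between the separate, relaxed molecules of the two sides at ωB97M-V/def2-TZVP//B3LYP-D3(BJ)/def2-SVP in the gas phase. At this level and counted this way, the step is further uphill than the roughly thermoneutral one that the forecaster expected.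

The saddle point itself carries a single imaginary frequency of 447i cm-1, and along the path the bonds change in one stage. C1-C8 makes up 40% of the stretching of the two breaking bonds in the imaginary mode, and C5-C3 makes up 60% of the stretching of the two breaking bonds in the imaginary mode.

The geometry of the two breaking bonds starts from C1-C8 at 1.56 Å at the reactant end of the path and C5-C3 at 1.56 Å. The optimised saddle point has C1-C8 at 2.26 Å at the transition state. The forecast of 2.27 Å for C1-C8 is 0.01 Å longer than the calculated value and counts as a hit. The other breaking bond stands with C5-C3 at 2.06 Å. The forecast of 2.15 Å for C5-C3 is 0.09 Å longer than the calculated value and counts as a hit.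

The next question is how far the bonds have come at the saddle point. By bond order is meant the Wiberg bond order in the IAO basis, by charge the IAO charge, at B3LYP-D3(BJ)/def2-SVP. The two breaking bonds show a bond order of 0.31 for C1-C8 at the transition state and a bond order of 0.44 for C5-C3. Within the ring the computed structure has a bond order of 1.32 for C1-C4, a bond order of 1.27 for C6-C5 and a bond order of 1.55 for C4-C6. The bridge that becomes the alkyne has a bond order of 2.14 for C3-C8. C1-C8 stands at 66% of its change in bond order, and C5-C3 stands at 54% of its change in bond order. The two breaking bonds have made 60% of their change in bond order on average. The blind forecast that the transition state would be central does not hold: the transition state is late.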